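Start with what sits on the atoms that react. The step as drawn is `COC[C@@H](C)[CH:7]=[O+:4][BH-:3](C)C>>COC[C@@H](C)[CH2:7][O:4][B:3](C)C`. The step drawn here, read from left to right, is a hydride shift from boron to carbon in the Lewis adduct of a borane and a carbonyl compound.

On the left, B3 carries two methyl groups and the hydrogen H3, and it is bonded to O4. B3 bears a formal minus charge and O4 a formal plus charge. O4 is doubly bonded to C7. C7 has a hydrogen of its own and one carbon neighbour, a stereocentre with a methyl group on it. Counting along the chain from C7, one meets that stereocentre, then a methylene group, then an ether oxygen, then a methyl group at the end of the chain. None of these atoms carries a label, and no bond among them changes in the drawing. On the right, C7 holds two hydrogens, the former H3 among them, O4 links C7 to B3, and B3 has three neighbours. Neither B3 nor O4 has a formal charge on that side.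

Reading the two sides against each other, H3-C7 forms and B3-H3 breaks. C7-O4 drops to a single bond. B3-O4 is drawn single on both sides. The two methyl groups stay on B3. Boron and carbon are joined through O4, so H3 stays within one molecule.

The drawing leaves three matters open: where the transition state lies, how high it stands, and how far the bond changes have come there. Now for the numbers. Energies are given in electronic energy at B3LYP-D3(BJ)/def2-SVP in the gas phase, unless something else is named, and a barrier is counted from the minimum at the reactant end of the path. Also, the bond orders are of Wiberg's kind, in the IAO basis.

Follow the path from the left-hand structure. Where does the transition state lie? The transition state comes at 18% of the stretch of the path in which the bonds change. The atoms to watch are H3, B3 and C7. 18% into the stretch of the path in which the bonds change, the electronic energy at B3LYP-D3(BJ)/def2-SVP in the gas phase stands at 11.9 kcal/mol above the minimum at the reactant end of the path; H3-C7 is 1.96 Å long (bond order 0.09), B3-H3 is 1.26 Å long (0.80).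

How high is that climb? The calculation gives a barrier of 11.9 kcal/mol in electronic energy above the minimum at the reactant end of the path at B3LYP-D3(BJ)/def2-SVP in the gas phase, and beside it stands a barrier of 11.4 kcal/mol in electronic energy above the minimum at the reactant end of the path at ωB97M-V/def2-TZVP//B3LYP-D3(BJ)/def2-SVP in the gas phase.

How far have the bond changes come at the transition state? Judged by how far the bond changes have come at the transition state, 13% on average (under 40% early, over 60% late), the transition state is early; the per cent of the stretch says where it lies on the way, which is another measure. The path runs in one stage.

Stay with H3, B3 and C7 and go on towards the right-hand structure. 94% into the stretch of the path in which the bonds change, the electronic energy at B3LYP-D3(BJ)/def2-SVP in the gas phase stands at 20.5 kcal/mol below the minimum at the reactant end of the path; H3-C7 is 1.12 Å long (bond order 0.87), B3-H3 is 1.93 Å long (0.05). At 94% of that stretch the path is not yet at its end: the energy there lies 25.4 kcal/mol above the minimum at the product end of the path. The step has a reaction energy in electronic energy between the minima at the two ends of the path at B3LYP-D3(BJ)/def2-SVP in the gas phase that comes to -45.9 kcal/mol.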